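Start with the groups on the reacting atoms in `c1ccc([C:4]#[N+:6][S-:9])cc1.N#Cc1cccc([C:1]#[CH:3])c1>>N#Cc1cccc(-[c:1]2[s:9][n:6][c:4](-c3ccccc3)[cH:3]2)c1`. A phenyl ring sits on C4, which is drawn triple-bonded to N6, and N6 carries S9 with its negative formal charge. In the other molecule C1 bears a benzene ring with a cyano group in the meta position, and C3, the alkyne end, bears hydrogen.

The step drawn here, read from left to right, is a 1,3-dipolar cycloaddition of a nitrile sulfide to an alkyne. Partner A is `[S-:9][N+:6]#[C:4]c1ccccc1`, which bears C4, N6 and S9, and partner B is `[CH:3]#[C:1]c1cccc(C#N)c1`, which bears C1 and C3.

Which bonds have to change? C4-C3 forms and S9-C1 forms, and these two new bonds close the ring of the product. C3-C1 and C4-N6, both drawn triple on the left, end up inside that ring. The product ring has five members.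

What should one expect at the saddle point? The forecaster reasoned that long bonds to sulfur would make S9-C1 the longer contact there. The forecaster judged that the attack of the electrophilic nitrile carbon C4 on the terminal carbon C3 would be the leading interaction, and that S9-C1 would close behind it. C4-C3 should therefore be further along than S9-C1. The forecaster thought the dipole reactive, and it expected this to keep the barrier down.

How long are the forming bonds at the saddle point? The optimised structure has 2.23 Å for C4-C3 and 2.87 Å for S9-C1 at the transition state. The forecast of 2.25 Å for C4-C3 was 0.02 Å too long, which counts as a hit. On the sulfur side, the forecast of 2.65 Å for S9-C1 was 0.22 Å too short. For comparison, the product has a C4-C3 distance of 1.44 Å at the product end of the path and an S9-C1 distance of 1.74 Å. The saddle point carries a single imaginary frequency of 374i cm-1. In that mode, C4-C3 makes up 82% of the stretching of the two forming bonds in the imaginary mode, and S9-C1 makes up 18% of the stretching of the two forming bonds in the imaginary mode. Along the path the bonds change in one stage.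

How far has each bond come? By bond order is meant the Wiberg bond order in the IAO basis, by charge the IAO charge, at B3LYP-D3(BJ)/def2-SVP. The transition state has a C4-C3 bond order of 0.26 at the transition state and an S9-C1 bond order of 0.17. Of the two bonds drawn triple, it keeps a C4-N6 bond order of 2.14 and a C3-C1 bond order of 2.57. C4-C3 has covered 21% of the way to its product bond order, and S9-C1 has covered 15% of the way to its product bond order. The two forming bonds have made 18% of their change in bond order on average, and this is an early transition state. The blind forecast that C4-C3 would be further along than S9-C1 at the transition state has the numbers leaning in its favour: they put C4-C3 ahead, though not by enough on every measure for a firm call.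

Which way does charge move between the partners? Partner A has given up 0.06 e of charge at the transition state, and partner B has taken up 0.06 e of charge at the transition state. For the frontier orbitals, the gap from the HOMO of partner A to the LUMO of partner B at B3LYP-D3(BJ)/def2-SVP, 3.8 eV, is smaller than the gap from the HOMO of partner B to the LUMO of partner A at B3LYP-D3(BJ)/def2-SVP, 5.2 eV.

What does it cost to bring the partners into this geometry? Unless the sentence names something else, read every energy as electronic energy at ωB97M-V/def2-TZVP on geometries from B3LYP-D3(BJ)/def2-SVP in the gas phase and every barrier as measured from the complex of the two partners. Bending each partner into shape has its price: the electronic distortion energy of partner B at B3LYP-D3(BJ)/def2-SVP in the gas phase, 6.7 kcal/mol, is smaller than that of partner A, 12.3 kcal/mol. Set against this cost comes an electronic interaction energy of -12.8 kcal/mol between the two distorted partners at the transition state at B3LYP-D3(BJ)/def2-SVP in the gas phase.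

How high is the barrier, then? The calculation gives a barrier of 20.8 kcal/mol at ωB97M-V/def2-TZVP//B3LYP-D3(BJ)/def2-SVP in the gas phase, in electronic energy, above the complex of the two partners. The blind forecast of 13.0 kcal/mol for the barrier in electronic energy above the complex of the two partners at ωB97M-V/def2-TZVP//B3LYP-D3(BJ)/def2-SVP in the gas phase was 7.8 kcal/mol too low.

Where does the step end? The path closes with a -76.2 kcal/mol reaction energy at ωB97M-V/def2-TZVP//B3LYP-D3(BJ)/def2-SVP in the gas phase, in electronic energy, between the minima at the two ends of the path.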